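`CC(C)(C)Oc1ccc(-[c:6]2[n:5][s:2][c:9](=O)[o:4]2)cc1`

The bonds that have to break are C6-O4 and S2-C9, in the reaction `CC(C)(C)Oc1ccc(-[c:6]2[n:5][s:2][c:9](=O)[o:4]2)cc1>>CC(C)(C)Oc1ccc([C:6]#[N+:5][S-:2])cc1.O=[C:9]=[O:4]`. The step drawn here, read from left to right, is a loss of carbon dioxide from a 1,3,4-oxathiazol-2-one to a nitrile sulfide.

The reactant `CC(C)(C)Oc1ccc(-[c:6]2[n:5][s:2][c:9](=O)[o:4]2)cc1` is built around a five-membered ring whose atoms are, in ring sequence, C6, N5, S2, C9 and O4, with O4 bonded back to C6. It is drawn with no formal charges. C6 bears a benzene ring, and para to that link the benzene ring carries an ether oxygen, which in turn bears a carbon with three methyl groups. C9 is a carbonyl carbon: outside the ring it bears a doubly bonded oxygen, and inside the ring it is bonded to S2 and O4. N5, S2 and O4 carry no substituent of their own.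

Two molecules stand on the product side. One is `O=[C:9]=[O:4]`, made up of C9, O4 and the carbonyl oxygen of the reactant. The other is `CC(C)(C)Oc1ccc([C:6]#[N+:5][S-:2])cc1`, in which the benzene ring bears an open chain of C6, N5 and S2. C6 is drawn there with a triple bond to N5, N5 bears a positive formal charge, and S2, with N5 as its one neighbour, bears a negative formal charge. No pair of atoms that is unbonded in the reactant is bonded in the products. On the other fragment, O4 has C9 as its one neighbour, and C9-O4 rises to a double bond. Loss of C6-O4 and S2-C9 opens the ring at two places and divides it into a fragment of three ring atoms and a fragment of two.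

The two levels differ in how the energy is computed, not in the structures: the geometries are those of B3LYP-D3(BJ)/def2-SVP; each reaction energy is taken between the separate, relaxed molecules of the two sides; electronic energies in the gas phase are used throughout. This step's reaction energy reads 14.7 kcal/mol at B3LYP-D3(BJ)/def2-SVP and 11.8 kcal/mol at B3LYP-D3(BJ)/def2-TZVP; the shift is -2.9 kcal/mol. For this class (261 counted steps), the same change of level shifts the reaction energy by -2.9 kcal/mol in the median, by -3.2 kcal/mol to -2.2 kcal/mol in eight of ten; among those counted, this step lies inside that span. For a further step of this class, its reaction energy at B3LYP-D3(BJ)/def2-SVP less 2.9 kcal/mol stands for the one at B3LYP-D3(BJ)/def2-TZVP; 0.7 kcal/mol is the margin, as far as that span reaches from the median; it is the shift's spread that the margin measures: how near either level comes to the true value is another matter. On this step 14.7 kcal/mol less 2.9 kcal/mol gives 11.8 kcal/mol, which is the value computed at B3LYP-D3(BJ)/def2-TZVP to the tenth.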